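What barrier does the substrate face with the cyclohexyl azide, and how long are the two forming bonds at the saddle point?

The reaction as drawn is `NC1N(C)S(=O)(C[C@](C)(N=1)c1cc(ccc1F)/C=C(/c1ncc(nc1)OC[C:7]#[CH:4])F)=O.C1(CCCCC1)[N:8]=[N+:6]=[N-:2]>>c1(cnc(/C(=C/c2cc([C@@]3(CS(N(C(=N3)N)C)(=O)=O)C)c(cc2)F)F)cn1)OC[c:7]1[cH:4][n:8]([n:6][n:2]1)C1CCCCC1`. In the substrate the terminal alkyne carbon C4 bears hydrogen, and C7 is joined through a methylene group and an oxygen to the pyrazine ring. In the azide N8 bears the cyclohexyl ring, N6 is the central nitrogen and N2 the end nitrogen. Two bonds form, C4-N8 and C7-N2. The product carries a new five-membered ring. The fluoroalkene, the fluorinated benzene ring and the cyclic sulfonyl unit are drawn alike on both sides. This is a cycloaddition of an azide to a terminal alkyne that gives the 1,4-triazole.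

The forecaster had the structures, the bonds that change, the method and what was asked, and no number. The forecaster pictured both new bonds growing in one transition state. The forecaster judged that the distant portions of the substrate should hardly affect the reacting centre. The forecaster reasoned that the alkyne would be essentially unactivated because the methylene spacer would insulate it from the ring. The forecaster thought that the cost would lie in bending the azide and the alkyne and in losing their pi bonding. The forecaster argued that the large exothermicity would lower this cost only partly. The forecaster assumed that an electronic energy would carry no thermal or entropic penalties. The forecaster also assumed that dispersion between the partners would help a little. The forecaster concluded that the barrier should be the one expected for simple alkyl azides with propargyl ethers.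

For the two bonds, the forecaster expected mild asynchrony. The forecaster reasoned that the lone hydrogen on C4 would leave room for N8 to approach closely. The forecaster expected C7 to be more encumbered, and it concluded that C7-N2 should be the longer of the two forming bonds.

Behind the coordinates and energies stands a neural network potential, OrbMol v2. The potential approximates ωB97M-V with def2-TZVPD. A small network taught on like steps at the potential's target DFT level corrected geometries and energies alike. The zero is the separated molecules, with gas-phase electronic energy.

For the overall step the calculation arrives at an energy of reaction of -76.5 kcal/mol between the separated, relaxed molecules of the two sides. This step has a barrier that comes to 18.7 kcal/mol. The blind forecast of 21.0 kcal/mol for the barrier was 2.3 kcal/mol too high. The barrier comes from a single starting conformer.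

Next comes the bonding in the saddle point. Bond orders (Wiberg) and charges stem from GFN2-xTB. The forming bonds show a C4-N8 bond order of 0.29 at the saddle and a C7-N2 bond order of 0.26. The alkyne bond comes in with a C4-C7 bond order of 2.57. The azide unit shows an N8-N6 bond order of 1.47 and an N6-N2 bond order of 2.09.

In the product the two new bonds appear as C4-N8 at 1.35 Å at the path's end and C7-N2 at 1.36 Å at the end of the path. The optimised saddle point has a C4-N8 distance of 2.09 Å. The forecast of 2.08 Å for C4-N8 was 0.01 Å too short. The other forming bond appears as C7-N2 at 2.20 Å at the saddle point. The forecast of 2.20 Å for C7-N2 turned out right to the printed digit.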